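Look at this drawing the way the forecaster did on first seeing it: `O=[N+]([O-])/[CH:8]=[CH:6]\[O:3][CH2:4][C:2]#[CH:1]>>O=[N+]([O-])[C@@H:8]([CH:1]=[C:2]=[CH2:4])[CH:6]=[O:3]`. The forecaster thought of a single concerted shift of bonds around a ring of atoms. The step drawn here, read from left to right, is a propargyl Claisen-type [3,3]-sigmatropic rearrangement to an allene.

What can you read off before any calculation? On the left, a nitro group sits on C8, C8 is double-bonded to C6, C6 carries O3, and O3 is tied to the methylene carbon C4, which leads on to the alkyne carbons C2 and C1. On the right, C8 holds the nitro group, the aldehyde carbon C6 and the allene end C1. Which bonds have to change? C8-C1 forms and O3-C4 breaks, while C6-O3 and C4-C2 rise to double bonds, C2-C1 drops from a triple to a double bond and C8-C6 drops to a single bond. Count C8, C6, O3, C4, C2 and C1: that makes six atoms, so the reacting atoms form a ring of six.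

Now follow the forecaster's reasoning. The forecaster argued that the nitro group on C8 would pull electron density toward itself and polarise the C8-C6 double bond. It reasoned that this pull would bring the bond-forming part forward and lower the barrier against the unsubstituted parent. It judged that the alkyne partner would be less flexible than an allyl group and that the developing allene would cost a little. The forecaster concluded that the barrier should land somewhat below that of a plain allyl parent.

What about the geometry? The forecaster expected the forming C8-C1 bond to be long but clearly engaged, and tightened by the pull of the nitro group. The breaking O3-C4 bond was expected to be clearly stretched beyond a normal single bond. The forecaster thought that the influence of the nitro group would be offset by the weaker alkyne partner. It pictured both partial bonds at matching progress, and it concluded that the transition state should sit at the centre of the path.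

Now turn to the calculation, and take the new bond. The computed structures set C8-C1 at 1.50 Å at the product end of the path against C8-C1 at 2.08 Å at the transition state. The forecast of 2.20 Å for C8-C1 came out 0.12 Å too long, which counts as a hit.

And the bond that breaks? Its computed length runs from O3-C4 at 1.44 Å at the reactant end of the path to O3-C4 at 1.75 Å at the transition state. The forecast of 1.95 Å for O3-C4 came out 0.20 Å too long.

How high is the climb? Energies are given in free energy (harmonic, 1 M) at ωB97M-V/def2-TZVP//B3LYP-D3(BJ)/def2-SVP in the gas phase, unless something else is named, and a barrier is counted from the minimum at the reactant end of the path. You can start with the whole step, which comes with a -24.5 kcal/mol reaction energy in free energy (harmonic, 1 M) between the minima at the two ends of the path at ωB97M-V/def2-TZVP//B3LYP-D3(BJ)/def2-SVP in the gas phase. Does a surrounding medium shift the climb? Going from the gas phase to the SMD (solvation model based on density) continuum model of toluene at B3LYP-D3(BJ)/def2-SVP, in electronic energy, moves the barrier, counted from the reactant at its lowest located minimum, by 0.5 kcal/mol, which counts as about the same. Going from the gas phase to the SMD (solvation model based on density) continuum model of acetonitrile at B3LYP-D3(BJ)/def2-SVP, in electronic energy, moves the barrier, counted from the reactant at its lowest located minimum, by 0.9 kcal/mol, which counts as about the same. And what do the different levels give for the free-energy barrier? On the geometries optimised at B3LYP-D3(BJ)/def2-SVP, the saddle point's and those of the minima on both sides, the barrier in free energy (harmonic, 1 M) above the minimum at the reactant end of the path in the gas phase comes to 25.3 kcal/mol at B3LYP-D3(BJ)/def2-SVP, 25.5 kcal/mol at PBE0-D3(BJ)/def2-SVP, 24.9 kcal/mol at PBE0-D3(BJ)/def2-TZVP, 30.2 kcal/mol at ωB97X-D/def2-SVP and 28.4 kcal/mol at ωB97M-V/def2-TZVP. The blind forecast of 27.5 kcal/mol for the barrier in free energy (harmonic, 1 M) above the minimum at the reactant end of the path at ωB97M-V/def2-TZVP//B3LYP-D3(BJ)/def2-SVP in the gas phase came out 0.9 kcal/mol too low, which counts as a hit.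

That leaves the look of the saddle point, which has a single imaginary frequency of 536i cm-1. C8-C1 makes up 53% of the stretching of the two forming and breaking bonds in the imaginary mode, and O3-C4 makes up 47% of the stretching of the two forming and breaking bonds in the imaginary mode. The bond orders are of Wiberg's kind, in the IAO basis and the charges are IAO charges, at B3LYP-D3(BJ)/def2-SVP. The two bonds you started from stand as C8-C1 with a bond order of 0.38 at the transition state and O3-C4 with a bond order of 0.55. Around the ring you find C6-O3 with a bond order of 1.43 and C4-C2 with a bond order of 1.34, next to C8-C6 with a bond order of 1.37 and C2-C1 with a bond order of 2.39. Along the path the bonds change in one stage. So how far along is the path at this point? C8-C1 has covered 38% of the way to its product bond order at the transition state, and O3-C4 has covered 39% of the way to its product bond order. The two forming and breaking bonds have made 39% of their change in bond order on average. The blind forecast that the transition state would be central does not hold: the saddle point is early.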